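`C[C:5](Cl)=[C:7]=O.COC(C)=[C:2]=[O:6]`

On C5 of the chloro ketene `C[C:5](Cl)=[C:7]=O` sit a methyl group and a chlorine atom; C5 is doubly bonded to C7, and C7 stands between C5 and a terminal oxygen, to which it is also doubly bonded. In the methoxy ketene `COC(C)=[C:2]=[O:6]`, C2 carries the terminal oxygen O6 by a double bond. On its other side, C2 is doubly bonded to an unlabelled carbon that bears a methoxy group and a methyl group. These two groups therefore stand next to a reacting atom, whereas the methyl group and the chlorine atom of the chloro ketene stand on one. The whole reaction is written as `C[C:5](Cl)=[C:7]=O.COC(C)=[C:2]=[O:6]>>CO/C(C)=[C:2]1/[C@:5](C)(Cl)[C:7](=O)[O:6]1`. Two bonds form: C5-C2 joins the substituted carbon of the chloro ketene to the middle carbon of the methoxy ketene, and C7-O6 joins the middle carbon of the chloro ketene to the oxygen of the methoxy ketene. In the same step, C5-C7 drops to a single bond and C2-O6 drops to a single bond. The product `CO/C(C)=[C:2]1\[O:6][C:7](=O)[C@@:5]1(C)Cl` holds a four-membered ring. This ring runs from C2 through C5 and C7 to O6 and back to C2. C7 keeps its terminal oxygen, now outside the ring as a carbonyl oxygen, and O6 is the ring oxygen, so the ring is a cyclic ester. C5 keeps its methyl group and its chlorine atom; with C2 and C7 as its other neighbours, it carries four different groups. C2 keeps its double bond to the unlabelled carbon, which now stands outside the ring and still bears the methoxy group and the methyl group. Every atom of both ketenes is found in the product.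

For this reaction's class there is a card, counted over 37 reactions that we computed ourselves; as drawn, each is a [2+2] cycloaddition of two ketenes to a 4-alkylidene beta-lactone (the diketene type), and each has a path that joins its two ends; all of them pair two disubstituted ketenes. The level is ωB97M-V/def2-TZVP//B3LYP-D3(BJ)/def2-SVP in the gas phase, the energies are electronic, and a barrier counts from the separated molecules. The card's barriers have a median of 16.9 kcal/mol; eight of ten lie between 12.7 kcal/mol and 23.3 kcal/mol. The card's test on itself: each member is left out in turn and given the median of the others; the mean absolute error is 3.6 kcal/mol, and 38% of the estimates lie within two kcal/mol. Made without this reaction, the estimate is 16.8 kcal/mol. Computed for this reaction itself, the barrier is 17.0 kcal/mol. Against the card's middle eight tenths this barrier lies inside the span. The estimate is 0.2 kcal/mol too low; this miss is smaller than the card's mean error, 3.6 kcal/mol. At the saddle point, for C5-C2 eight of ten of the card's reactions have 1.76 Å to 2.11 Å, the card estimates 1.99 Å, and the calculation gives 1.97 Å; for C7-O6 eight of ten of the card's reactions have 2.18 Å to 2.48 Å, the card estimates 2.35 Å, and the calculation gives 2.45 Å. As judged by how far its bonds have changed, the saddle point is early.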